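`Br[C:3]#[N+:7][O-:5].CC(=O)/[CH:8]=[CH:4]/C(F)(F)F`

What changes in this reaction when the isopropyl group is replaced by a trifluoromethyl group?

Start with the bonds. Two have to be made: C3-C4 forms between the carbon of `[O-:5][N+:7]#[C:3]Br` that carries the bromine and the alkene carbon C4, and O5-C8 forms between the oxygen of that molecule and the alkene carbon C8. As drawn, no bond breaks: C4-C8 drops to a single bond, and C3-N7, drawn triple in the starting molecule, is drawn double in the product. The drawn product therefore carries a five-membered ring of C3, C4, C8, O5 and N7, with the bromine still on C3. For the trifluoromethyl member the whole change is `Br[C:3]#[N+:7][O-:5].CC(=O)/[CH:8]=[CH:4]/C(F)(F)F>>CC(=O)[C@@H:8]1[O:5][N:7]=[C:3](Br)[C@H:4]1C(F)(F)F`, and for the isopropyl member it is `Br[C:3]#[N+:7][O-:5].CC(=O)/[CH:8]=[CH:4]/C(C)C>>CC(=O)[C@H:8]1[O:5][N:7]=[C:3](Br)[C@@H:4]1C(C)C`.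

Now look at where the variation sits. The group that varies stands directly on C4, one of the atoms that gains a new bond, and the acetyl group stands on the neighbouring C8. Three things are open. Does the barrier move when the group on C4 is swapped, and in which direction? Do C3-C4 and O5-C8 reach a different stage at the transition state? And where does the step end in each case?

Take the barrier, and fix the convention for energies at this point: barriers are counted from the separated molecules; unless something else is named they are given in electronic energy, in the gas phase, at ωB97M-V/def2-TZVP//B3LYP-D3(BJ)/def2-SVP. Setting the two members side by side, going from the isopropyl member to the trifluoromethyl member lowers the barrier in electronic energy above the separated molecules at ωB97M-V/def2-TZVP//B3LYP-D3(BJ)/def2-SVP in the gas phase by 1.1 kcal/mol, from 7.3 kcal/mol to 6.2 kcal/mol.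

Turn now to the transition states, where the convention for bonds is this: bond orders are Wiberg bond orders in the IAO basis, at B3LYP-D3(BJ)/def2-SVP. The group stands on C4, and the bond to ask about is C3-C4. The next one to ask about is O5-C8, at the carbon carrying the acetyl group. How far have these two come in each member? The two members are about the same in the mean share of their change in bond order that the two forming bonds have made, the share of its change in bond order that C3-C4 has made and the share of its change in bond order that O5-C8 has made, all at the transition state. And where on the path does the saddle point lie? The transition state is early in both members. How evenly do the bonds change in each member? The synchronicity at the transition state of the isopropyl member, 0.77, is smaller than that at the transition state of the trifluoromethyl member, 0.84.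

And the end of the step, the finished ring? The reaction energy in electronic energy between the separate, relaxed molecules of the two sides at ωB97M-V/def2-TZVP//B3LYP-D3(BJ)/def2-SVP in the gas phase for the isopropyl member, -57.7 kcal/mol, is lower than that for the trifluoromethyl member, -56.5 kcal/mol.

One further pair of barriers remains to set beside the first, taken with the method that produced the geometries. The isopropyl member has a barrier of 2.1 kcal/mol in electronic energy above the separated molecules at B3LYP-D3(BJ)/def2-SVP in the gas phase for the isopropyl member. The trifluoromethyl member has a barrier of 1.1 kcal/mol in electronic energy above the separated molecules at B3LYP-D3(BJ)/def2-SVP in the gas phase for the trifluoromethyl member.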